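`[CH2:2]=[O+:3][O-:5].C[C:9]1=[CH:8]CCC1=O>>C[C@:9]12C(=O)CC[C@H:8]1[CH2:2][O:3][O:5]2`

`[CH2:2]=[O+:3][O-:5].O=C1CC[CH:8]=[C:9]1Br>>O=C1CC[C@H:8]2[CH2:2][O:3][O:5][C@@:9]12Br`

One class holds both reactions shown: taken from left to right as drawn, either one is a 1,3-dipolar cycloaddition of a carbonyl oxide to an alkene.

Both the methyl member and the bromo member have the same carbonyl oxide on the left-hand side, a chain of three atoms, C2, O3 and O5, with a positive charge drawn on O3 and a negative one on O5. Beside it stands a five-membered ring ketone with a double bond between C8 and C9, where C9 is the ring carbon joined to the carbonyl carbon. On the right-hand side of each reaction stands one molecule with two rings. Two new bonds are there: C2-C8 forms and O5-C9 forms. That closes a second five-membered ring of C2, O3, O5, C9 and C8, which shares the C8-C9 edge with the ketone ring. C2-O3 drops to a single bond, C8-C9 drops to a single bond, and the two drawn charges are gone. The one change between the members is the group on C9: the methyl member has a methyl group there, the bromo member a bromine atom. That group sits directly on an atom whose bonds change, on the left-hand side on the alkene carbon C9, and on the right-hand side on C9 as the carbon that holds O5.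

At neither level is a structure relaxed again: reactants and products stand as optimised at B3LYP-D3(BJ)/def2-SVP; what is compared throughout is the electronic reaction energy in the gas phase; which member has the lower, that is the more negative, reaction energy is said only for differences above 1.0 kcal/mol; a reaction energy is, for both members, the difference between the separate, relaxed molecules of the two sides, left-hand side subtracted from right-hand side. The reaction energies at B3LYP-D3(BJ)/def2-SVP are -60.0 kcal/mol (the methyl member) and -61.9 kcal/mol (the bromo member), so that the bromo member lies 1.9 kcal/mol lower. At B3LYP-D3(BJ)/def2-TZVP the methyl member shows a reaction energy of -52.4 kcal/mol, the bromo member one of -54.6 kcal/mol, so that the bromo member lies 2.2 kcal/mol lower. Subtracting the methyl member's reaction energy from the bromo member's gives the energy of a formal exchange: the bromo member's reaction forwards, the methyl member's backwards. The step from B3LYP-D3(BJ)/def2-SVP to B3LYP-D3(BJ)/def2-TZVP changes the reaction energy of the methyl member by +7.6 kcal/mol and that of the bromo member by +7.3 kcal/mol; the difference between the two changes by 0.3 kcal/mol, from -1.9 kcal/mol to -2.2 kcal/mol. In this class, where 196 pairs of 175 reactions are counted, by size, reaction energies shift by 6.9 kcal/mol in the median and differences change by 0.4 kcal/mol; eight in ten differences change by no more than 0.9 kcal/mol; of 136 pairs with a lower member at B3LYP-D3(BJ)/def2-SVP, that member is still the lower at B3LYP-D3(BJ)/def2-TZVP in 126, the other one in none, and the call is too close in 10; this pair is one of the pairs counted for the class. If a further pair from the class is to be judged, take the difference as it stands at B3LYP-D3(BJ)/def2-SVP and use that value at B3LYP-D3(BJ)/def2-TZVP: eight pairs out of ten stay within 0.9 kcal/mol; the lower member stays the lower in 126 of 136 pairs that can be ranked; single reaction energies are shifted at least twice as much, 6.9 kcal/mol against 0.4 kcal/mol in the median; what is measured is the change of level, not the error of either level. This pair's own difference changes by 0.3 kcal/mol between the two settings, within the rule's 0.9 kcal/mol; and the bromo member keeps the lower reaction energy from B3LYP-D3(BJ)/def2-SVP to B3LYP-D3(BJ)/def2-TZVP.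

How often such an estimate holds was counted on some computed cases of the class; for further cases it may hold less often.

The reaction energies are better taken from ωB97M-V/def2-TZVP, which on the same geometries gives -64.2 kcal/mol for the methyl member and -64.6 kcal/mol for the bromo member. By those values the two reaction energies are too close to rank.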